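`C=CC[N+:8](=[CH2:5])[O-:3].CC(=O)N[C:9](C)=[CH2:4]`

The ring in which the bonds change has five atoms: C5, N8 and O3 from one partner, C4 and C9 from the other. The reaction as drawn is `C=CC[N+:8](=[CH2:5])[O-:3].CC(=O)N[C:9](C)=[CH2:4]>>C=CC[N:8]1[CH2:5][CH2:4][C@:9](C)(NC(C)=O)[O:3]1`. As drawn, from left to right, this step is a 1,3-dipolar cycloaddition of a nitrone to an alkene.

In `C=CC[N+:8](=[CH2:5])[O-:3]`, N8 carries a formal positive charge and three substituents: the methylene carbon C5, joined by a double bond; O3, joined by a single bond and carrying a formal negative charge; and an allyl group. In `[CH2:4]=[C:9](C)NC(C)=O`, C9 is joined by a double bond to the methylene carbon C4, and it also bears a methyl group and a nitrogen that carries an acetyl group and one hydrogen. The drawn product is `C=CC[N:8]1[CH2:5][CH2:4][C@:9](C)(NC(C)=O)[O:3]1`. Two bonds form, C5-C4 and O3-C9. C5-N8 drops to a single bond, and C4-C9 drops to a single bond. The new ring runs N8, C5, C4, C9, O3 and back to N8, and neither formal charge remains in the drawing. C9 is now a stereocentre, bearing O3, C4, the methyl group and the acetylated nitrogen. The allyl group stays on N8 outside the ring, with its alkene as drawn in the reactant. The transition state is exo, with the methyl group as the reference group.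

The setting, unless another is named: electronic energy, B3LYP-D3(BJ)/def2-SVP, the gas phase, with a barrier measured from the complex of the two partners. The charges are IAO charges and the bond orders are of Wiberg's kind, in the IAO basis. The path has a single stage.

The atoms to watch along this path are C5 and C4 on one side of the ring, O3 and C9 on the other. In the calculation, at 25% of the stretch of the path in which the bonds change, the electronic energy at B3LYP-D3(BJ)/def2-SVP in the gas phase is 12.7 kcal/mol above the complex of the two partners, with C5-C4 at 2.38 Å (bond order 0.18), O3-C9 at 2.42 Å (0.12).

Where does the transition state lie? The transition state is reached at 43% of the stretch of the path in which the bonds change.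

How high does it stand? The calculation gives a 15.7 kcal/mol barrier above the complex of the two partners, in electronic energy at B3LYP-D3(BJ)/def2-SVP in the gas phase, beside a 20.0 kcal/mol barrier above the complex of the two partners, in electronic energy at ωB97M-V/def2-TZVP//B3LYP-D3(BJ)/def2-SVP in the gas phase.

How far have the two forming bonds come at that point? The two forming bonds have made 35% of their change in bond order at the transition state, on average: by that measure (under 40% early, over 60% late) it is early; where it lies on the way, in per cent of the stretch, is another measure.

C5-C4 and O3-C9 are again the bonds to look at. Then, on the computed path, at 76% of the stretch of the path in which the bonds change, the electronic energy at B3LYP-D3(BJ)/def2-SVP in the gas phase is 0.9 kcal/mol below the complex of the two partners, with C5-C4 at 1.65 Å (bond order 0.90), O3-C9 at 1.94 Å (0.57). From the point at 76% of that stretch the energy has 19.2 kcal/mol yet to fall to the minimum at the product end of the path. The computed path has a reaction energy of -20.1 kcal/mol between the minima at the two ends of the path, in electronic energy at B3LYP-D3(BJ)/def2-SVP in the gas phase.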